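`Clc1ccc(/[CH:6]=[S+:7]/[O-:4])cc1.c1cc([C:1]#[CH:8])co1>>Clc1ccc([C@@H:6]2[S:7][O:4][CH:8]=[C:1]2c2ccoc2)cc1`

`CC(C)/[CH:6]=[S+:7]/[O-:4].c1cc([C:1]#[CH:8])co1>>CC(C)[C@@H:6]1[S:7][O:4][CH:8]=[C:1]1c1ccoc1`

As drawn, from left to right, either reaction is a 1,3-dipolar cycloaddition of a sulfine (a thiocarbonyl oxide) to an alkyne.

The single change between the two structures is the group on C6: the 4-chlorophenyl member carries a 4-chlorophenyl ring there, with its chlorine opposite the ring carbon bonded to C6, and the isopropyl member carries an isopropyl group, bonded to C6 through its central carbon. All other atoms of the drawings are shared. Each sulfine is a chain of three atoms, C6, S7 and O4, with a double bond between C6 and S7, a formal positive charge on S7 and a formal negative charge on O4; C6 also bears one hydrogen. The alkyne partner is the same molecule in both members: a furan ring bonded through a ring carbon to C1, with a triple bond between C1 and C8, and one hydrogen on C8. In both members two bonds form, C6-C1 and O4-C8, and no bond breaks as drawn. C6-S7 drops to a single bond, and C1-C8 drops to a double bond. The varied group therefore sits directly on a reacting atom, at one end of the new C6-C1 bond. Each product is a five-membered ring of C6, S7, O4, C8 and C1, without formal charges, in which C1 carries the furan ring and C6 carries the varied group and one hydrogen.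

The level and the medium stay the same throughout: B3LYP-D3(BJ)/def2-SVP, in the gas phase; both kinds of energy are asked on one set of geometries, optimised at B3LYP-D3(BJ)/def2-SVP, with the harmonic frequencies from there; for either member a barrier is the height above the separated molecules; at 1.0 kcal/mol or less a gap counts as too close to call; for the free energies every molecule counts as an ideal gas at 1 atm and 298.15 K; the free energy, unlike the electronic energy, counts that two separate molecules give up free motion to reach one saddle point.

In electronic energy the calculation gives 8.2 kcal/mol for the 4-chlorophenyl member and 11.4 kcal/mol for the isopropyl member: the 4-chlorophenyl member has the lower one, by 3.2 kcal/mol.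

The 4-chlorophenyl member comes to a barrier of 23.1 kcal/mol in free energy, the isopropyl member to one of 24.9 kcal/mol, a gap of 1.8 kcal/mol with the 4-chlorophenyl member as the lower.

The barriers move by +14.9 kcal/mol for the 4-chlorophenyl member and by +13.5 kcal/mol for the isopropyl member between electronic energy and free energy; the gap, the isopropyl member's barrier less the 4-chlorophenyl member's, goes from +3.2 kcal/mol to +1.8 kcal/mol: a move of 1.4 kcal/mol.

Taking the counted pairs of the class together, 562 pairs of 457 reactions, a barrier's move has a median size of 13.5 kcal/mol, a gap's move one of 0.4 kcal/mol, and eight of ten gaps move by no more than 0.7 kcal/mol; counted over the 276 pairs whose gap is called in electronic energy: the same order in free energy in 221, the other order in none, too close to call in 55; this pair is one of those counted.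

Where a further pair of the class comes in, take the gap in electronic energy as the estimate of the gap in free energy, usually to within 0.7 kcal/mol; the barriers themselves move at least twice as far: 13.5 kcal/mol in the median against 0.4 kcal/mol; the 0.7 kcal/mol comes from the spread of the gaps' moves and holds nothing of the error of the harmonic treatment.

Here the gap moves by 1.4 kcal/mol and so lies beyond the 0.7 kcal/mol that eight of ten keep; and the order stands: the lower barrier is the 4-chlorophenyl member's in electronic energy and in free energy.

How often such an estimate holds was counted on some computed cases of the class; for further cases it may hold less often.

Oxidised sulfur needs a larger basis than def2-SVP. Outside that comparison, on the same geometries, the more reliable ωB97M-V/def2-TZVP gives electronic barriers of 20.1 kcal/mol for the 4-chlorophenyl member and 22.5 kcal/mol for the isopropyl member.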